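`COC(=O)[C:8]1=[CH:1][C@@H:4]2C(C)(C)C[C@H:5]1[O:3][C:2]2=O`

The bonds to be made and broken run between the labelled atoms C1, C2, C4, C5, C8 and O3 of the reaction `COC(=O)[C:8]1=[CH:1][C@@H:4]2C(C)(C)C[C@H:5]1[O:3][C:2]2=O>>COC(=O)[C:8]1=[CH:5]CC(C)(C)[CH:4]=[CH:1]1.O=[C:2]=[O:3]`. The step drawn here, read from left to right, is a retro-Diels-Alder loss of carbon dioxide from the bicyclic adduct of a 2-pyrone and an alkene. The reactant `COC(=O)[C:8]1=[CH:1][C@H:4]2[C:2](=O)[O:3][C@@H:5]1CC2(C)C` is a bicyclic lactone with C4 and C5 as its bridgehead carbons. Three links of two atoms each join these bridgeheads: C1 and C8 form the alkene link, C2 and O3 the lactone link, and a quaternary carbon and a methylene carbon the saturated link. The carbon ring of the reactant has six members, and the product keeps that ring. C8 carries the methyl ester group and is joined to C1 by the ring double bond, while C1 carries one hydrogen. C4 carries one hydrogen and is bonded to C1, to C2 and to the quaternary carbon, which bears two methyl groups. C5 carries one hydrogen and is bonded to C8, to O3 and to the methylene carbon. C2 carries the carbonyl oxygen and is bonded to C4 and to O3. In this step two bonds break, C4-C2 and C5-O3, and both of them tie the lactone link to the bridgeheads. C2, O3 and the carbonyl oxygen leave as carbon dioxide, `O=[C:2]=[O:3]`, in which O3-C2 rises to a double bond. In the carbon ring, C1-C8 drops to a single bond, C4-C1 rises to a double bond and C8-C5 rises to a double bond. The product `COC(=O)[C:8]1=[CH:5]CC(C)(C)[CH:4]=[CH:1]1` is thus a six-membered carbon ring with two double bonds, joined to each other through C1-C8. The methyl ester group stays on C8, and the two methyl groups stay on the quaternary carbon. At the reacting atoms, then, C4 bears a hydrogen and has the quaternary carbon as its neighbour, and C5 bears a hydrogen and has the methylene carbon and the ester-bearing C8 as its neighbours. Energies are electronic, at B3LYP-D3(BJ)/def2-SVP in the gas phase, counted from the minimum at the reactant end of the path; how far a bond has come means the share made of its change in Wiberg bond order between the path's two ends. 31.4 kcal/mol is the barrier, -7.8 kcal/mol the reaction energy. At the saddle point C4-C2 measures 1.81 Å (bond order 0.56) and C5-O3 measures 2.16 Å (bond order 0.27). On the mean the two breaking bonds have come 55% of their way at the saddle point; the 246 steps of its class computed alike show a median of 54%, eight of ten between 53% and 55%: this step lies at the upper edge of that span, within a point of its end. Of these steps the half with a reaction energy of -9.5 kcal/mol or under has its saddle points at a median of 54%, the other half at 54%: within a point of each other: in this class the two halves do not part; this step is of the less downhill half. Three classes computed alike, in the order of their median reaction energies, each with that median and with the median of how far the bonds have come at its saddle points: a 1,3-dipolar cycloaddition of a nitrile sulfide to an alkene, 789 steps: -35.1 kcal/mol, 27%; this step's class, 246 steps: -9.5 kcal/mol, 54%; a [1,5]-sigmatropic shift of an acyl group around a cyclopentadiene ring, 184 steps: -2.7 kcal/mol, 49%. In 0 of every 100 steps of this step's class the bond that stands in C4-C2's place is further along at the saddle point than the one in C5-O3's, in 100 the other way round; in 0 the two are level or no call can be made; in this step C5-O3 is the further along. On a next step of this step's class allow for one point to either side of the class's median: eight of ten or more of its steps lie within that. At the more reliable ωB97M-V/def2-TZVP the median reaction energy for the 1,3-dipolar cycloaddition of a nitrile sulfide to an alkene would be about -45 kcal/mol in place of -35.1 kcal/mol.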